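`C[C@:7]1(c2ccc([N+](=O)[O-])cc2)[CH:6]=[CH:4][CH2:1]1`

Bonds C7-C1, C7-C6, C4-C1 and C6-C4 are the four to watch in `C[C@:7]1(c2ccc([N+](=O)[O-])cc2)[CH:6]=[CH:4][CH2:1]1>>C/[C:7](c1ccc([N+](=O)[O-])cc1)=[CH:6]/[CH:4]=[CH2:1]`. The step drawn here, read from left to right, is an electrocyclic ring opening of a cyclobutene.

The reactant has a four-membered carbon ring, made of C7, C6, C4 and C1, and its one ring double bond lies between C6 and C4. C7 is the quaternary ring carbon. Its ring neighbours are C6 and C1, and it also carries a methyl group and a para-nitrophenyl group. These four substituents all differ, so C7 is a stereocentre, and the drawing gives one enantiomer. C6 and C4 each carry one hydrogen. C1 is the ring methylene, bonded to C4 and C7. The nitro group stands on the aryl carbon para to the one attached to C7. Its nitrogen and one oxygen carry opposite formal charges, so the molecule is neutral overall.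

C7-C1 breaks, and this is the one bond lost. No bond forms between atoms that were unbonded in the reactant. The product is an open chain of the same four labelled carbons, a conjugated diene: C7-C6 and C4-C1 are now double bonds, and C6-C4 is a single bond between them. C7 now bears the methyl group, the aryl group and the double bond to C6, and it is no longer a stereocentre. C1 is a terminal methylene end. As drawn, the methyl group lies across C7-C6 from C4, and the aryl group lies on the side of C4.

On geometries from B3LYP-D3(BJ)/def2-SVP throughout: electronic energies in the gas phase, with barriers from the reactant at its lowest located minimum. 32.7 kcal/mol at B3LYP/def2-SVP, 31.9 kcal/mol at B3LYP-D3(BJ)/def2-SVP: this step's barrier moves by -0.8 kcal/mol between the two. Its class, 208 steps computed alike, has a median of -0.7 kcal/mol for that change, with eight of ten from -1.0 kcal/mol to +0.1 kcal/mol: this step lies inside that span. In eight of ten or more of these steps the class's median, added to the barrier at B3LYP/def2-SVP, gave the barrier at B3LYP-D3(BJ)/def2-SVP to within 0.8 kcal/mol: on a next step of the class computed alike allow for that much. For this step too the sum came within the allowance: 32.0 kcal/mol, 0.1 kcal/mol from its barrier at B3LYP-D3(BJ)/def2-SVP.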